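`Fc1ccccc1[C:4]#[N+:5][S-:2].c1cc([C:8]#[CH:3])co1>>Fc1ccccc1-[c:4]1[n:5][s:2][cH:3][c:8]1-c1ccoc1`

`c1ccc([C:4]#[N+:5][S-:2])cc1.c1cc([C:8]#[CH:3])co1>>c1ccc(-[c:4]2[n:5][s:2][cH:3][c:8]2-c2ccoc2)cc1`

The pair shown is made of two reactions of a single class: each time, from left to right as drawn, a 1,3-dipolar cycloaddition of a nitrile sulfide to an alkyne.

The single change between the two structures is the aryl group on C4: one of its ring positions carries a fluorine atom in the 2-fluorophenyl member and a hydrogen atom in the phenyl member. On the left-hand side of each reaction stand two molecules. One is the nitrile sulfide, a chain of C4, N5 and S2 in which C4 bears the aryl group, C4-N5 is drawn as a triple bond, N5 carries a positive formal charge and S2 a negative one. The other, common to both members, is an alkyne whose triple bond joins C8 and C3; C3 carries a hydrogen atom and C8 a furan ring. On the right-hand side stands one neutral molecule, an isothiazole, whose five-membered ring is made of C4, N5, S2, C3 and C8. Two bonds are new there: C4-C8 forms and S2-C3 forms. No link between two atoms is gone. C4-N5 and C8-C3 remain as links, each drawn as a double bond in the ring, and the formal charges on N5 and S2 are gone. On the left-hand side the varied group sits on C4, an atom whose bonds change; on the right-hand side it sits on that atom as well, now a ring atom bonded to N5 and C8. The fluorine atom itself stands three bonds away from C4 on both sides, on the ring carbon next to the one bonded to C4.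

Either member's reaction energy is a difference between the separate, relaxed molecules of the two sides: right-hand side less left-hand side; the four numbers rest on the structures optimised in the gas phase; neither the kind of energy nor the level changes: each number is an electronic reaction energy at B3LYP-D3(BJ)/def2-SVP; reaction energies are ranked with their signs, the more negative being the lower, and not ranked at 1.0 kcal/mol or less apart. In the gas phase, -77.9 kcal/mol is computed as the reaction energy of the 2-fluorophenyl member, -77.1 kcal/mol as that of the phenyl member, 0.8 kcal/mol from each other: no lower member is named. The 2-fluorophenyl member has a reaction energy of -75.0 kcal/mol in a conductor-like polarizable continuum model of acetonitrile, the phenyl member one of -73.7 kcal/mol: the 2-fluorophenyl member is lower in reaction energy by 1.3 kcal/mol. The phenyl member's reaction energy less the 2-fluorophenyl member's equals the energy of an exchange on paper, in which the phenyl member's reaction runs forwards and the 2-fluorophenyl member's backwards. The 2-fluorophenyl member's reaction energy shifts by +2.9 kcal/mol between the gas phase and the conductor-like model of acetonitrile; the phenyl member's shifts by +3.4 kcal/mol; the difference was +0.8 kcal/mol and becomes +1.3 kcal/mol: a change of 0.5 kcal/mol. In this class, where 434 pairs of 325 reactions are counted, this change of medium shifts a reaction energy by 3.4 kcal/mol and the difference within a pair by 0.4 kcal/mol, median sizes; in eight pairs out of ten the difference changes by at most 0.9 kcal/mol; for the 229 pairs that can be ranked in the gas phase, the ranking in the conductor-like model of acetonitrile is the same in 196, reversed in 6 and too close to call in 27; the pairs counted for the class include this pair. For a pair of the class that was not counted, take the difference as it stands in the gas phase and use that value in the conductor-like model of acetonitrile: eight pairs out of ten stay within 0.9 kcal/mol; in 196 of the 229 ranked pairs the lower member stays the same; single reaction energies are shifted at least twice as much, 3.4 kcal/mol against 0.4 kcal/mol in the median; whether the continuum model is right in itself, these counts do not say. Carried over unchanged, this pair's difference would be off by 0.5 kcal/mol, within the 0.9 kcal/mol allowed; and a ranking is possible in the conductor-like model of acetonitrile (the 2-fluorophenyl member lower) but not in the gas phase.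

How often such an estimate holds was counted on some computed cases of the class; for further cases it may hold less often.

The gas-phase reaction energies are better taken from ωB97M-V/def2-TZVP, which on the same geometries gives -86.2 kcal/mol for the 2-fluorophenyl member and -85.0 kcal/mol for the phenyl member.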